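Two bonds have to be broken in `N#Cc1cccc([C:9]2=[C:4](C(F)(F)F)[CH2:8][C:6](=[O:3])[CH2:7]2)c1>>N#Cc1cccc([C:9]([C:4](C(F)(F)F)=[CH2:8])=[CH2:7])c1.[C-:6]#[O+:3]`, C8-C6 and C7-C6, and no pair of separate atoms has to be joined. The step drawn here, read from left to right, is a cheletropic loss of carbon monoxide from a cyclic ketone to a diene. The reactant `N#Cc1cccc([C:9]2=[C:4](C(F)(F)F)[CH2:8][C:6](=[O:3])[CH2:7]2)c1` is a five-membered carbocycle, read around the ring as C9, C4, C8, C6 and C7. C6 is the carbonyl carbon, double-bonded to O3 and flanked by the two methylene carbons C8 and C7. C9 and C4 share the one carbon-carbon double bond of the ring, C4-C9, and neither of them is bonded to C6. C9 bears a phenyl ring with a cyano group in the meta position, and C4 bears a trifluoromethyl group. C8 and C7 each carry two hydrogens, and C6 carries nothing beyond O3. The two bonds that break are different as drawn: C8 is joined to the carbon with the trifluoromethyl group, and C7 to the carbon with the phenyl ring. C8-C6 breaks and C7-C6 breaks, and C6 departs with O3 as carbon monoxide, `[C-:6]#[O+:3]`. In that small molecule C6-O3 rises to a triple bond, drawn with a formal negative charge on C6 and a formal positive charge on O3. In the remaining carbon chain, C8-C4 rises to a double bond, C9-C7 rises to a double bond, and C4-C9 drops to a single bond. The diene `[CH2:7]=[C:9]([C:4](=[CH2:8])C(F)(F)F)c1cccc(C#N)c1` is open-chain: the five-membered ring is gone, and C8 and C7 are now terminal methylene ends. One molecule of reactant gives two molecules of product, and every atom of the reactant is found in one of them. Both barriers count from the reactant at its lowest located minimum, at B3LYP-D3(BJ)/def2-SVP, with geometries and harmonic frequencies of that level, as an ideal gas at 298.15 K and 1 atm; in this class one molecule passes through the saddle point. The Gibbs free energy of activation is the electronic barrier plus the changes in zero-point energy and thermal enthalpy, plus the entropy term, which is minus the temperature times the change in entropy. The barrier goes from 54.8 kcal/mol in electronic energy to 51.9 kcal/mol in free energy: by -2.9 kcal/mol. One molecule keeps its translation and nearly all its rotation: the entropy term alone comes to -0.8 kcal/mol. In the 383 reactions counted for this class the median correction is -3.0 kcal/mol, four in five from -3.6 kcal/mol to -2.4 kcal/mol; here it lies inside that range. Among these reactions a correction of -3.0 kcal/mol brought the electronic barrier to the one in free energy, within a margin of 0.6 kcal/mol, in at least four cases in five. What the median correction gives here, 51.8 kcal/mol, misses the computed 51.9 kcal/mol by 0.1 kcal/mol: inside the margin.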